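`CCC[S:1][O:4][CH2:9][C:5]#[C:6]C(F)(F)F`

A propyl group sits on S1, and a single bond joins S1 to O4. O4 bears C9, a methylene carbon, and C9 is joined to C5, one end of the alkyne. The other alkyne carbon, C6, carries a trifluoromethyl group. The reaction as drawn is `CCC[S:1][O:4][CH2:9][C:5]#[C:6]C(F)(F)F>>CCC[S@@:1](=[O:4])[C:6](C(F)(F)F)=[C:5]=[CH2:9]`. The step drawn here, read from left to right, is a [2,3]-sigmatropic rearrangement of a propargylic sulfenate to an allenyl sulfoxide.

The reacting atoms in the reactant make up a chain of five, linked in the sequence S1, O4, C9, C5, C6, with S1 and C6 at its two ends. S1 is divalent, bound to the propyl carbon and to O4. C9 bears two hydrogens, and neither alkyne carbon bears a hydrogen. C5 is bound to C9 and C6 alone. All three fluorines stand on the one carbon attached to C6. The C6-S1 bond forms and joins the two ends of the chain, and the C9-O4 bond breaks. At the saddle point the reacting atoms form a ring of five atoms. The remaining changes lie in bond order: O4-S1 rises to a double bond, C5-C9 rises to a double bond, and the triple bond C6-C5 becomes a double bond. In the product, S1 bears the propyl group, O4 and C6, and it is drawn as one configuration at sulfur. C6 now bears S1 and the trifluoromethyl group, C5 stands between two double bonds, and C9 is a methylene end.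

Electronic energies in the gas phase, barriers from the reactant at its lowest located minimum; both levels on geometries from B3LYP-D3(BJ)/def2-SVP. This step's barrier is 20.7 kcal/mol at B3LYP/def2-SVP and 18.2 kcal/mol at B3LYP-D3(BJ)/def2-SVP: it moves by -2.5 kcal/mol. Over 66 steps of the class, computed alike, that change has a median of -2.3 kcal/mol; its middle eight tenths run from -4.0 kcal/mol to -1.1 kcal/mol: this step lies inside that span. In eight of ten or more of these steps the class's median, added to the barrier at B3LYP/def2-SVP, gave the barrier at B3LYP-D3(BJ)/def2-SVP to within 1.7 kcal/mol: on a next step of the class computed alike allow for that much. On this step itself 20.7 kcal/mol with the median added gives 18.4 kcal/mol, 0.2 kcal/mol from the 18.2 kcal/mol at B3LYP-D3(BJ)/def2-SVP: within that allowance; without the median added the miss is 2.5 kcal/mol; this step is itself among the 66 steps counted.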